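The bonds to look for in `C/[N:8]=[C:5](\C)[O:4][C:3](=O)CC#N>>C[N:8]([C:5](C)=[O:4])[C:3](=O)CC#N` are N8-C3, which has to be made, and O4-C3, which has to be broken. The step drawn here, read from left to right, is a Mumm rearrangement.

Take the left-hand molecule from one end. N8 carries a methyl group and is double-bonded to C5. C5 carries a second methyl group and O4, and the double bond is drawn with the two methyl groups on the same side, which puts O4 across from the methyl on N8. O4 is a bridging oxygen, and its other neighbour is C3. C3 is a carbonyl carbon, with its own doubly bonded oxygen and a methylene group, and that methylene ends in the cyano group. So a cyanoacetyl group hangs on O4, and two atoms, C5 and O4, separate N8 from C3. All of this lies in one molecule: one molecule goes in, one comes out, and nothing is added or lost.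

The cyanoacetyl group has to leave O4 and end up on N8. N8-C3 forms and O4-C3 breaks. C5-O4 rises to a double bond, and C5-N8 drops to a single bond. The methylene, the cyano group, both methyl groups and the carbonyl oxygen on C3 stand by, with none of their bonds changed as drawn. New in the product is a nitrogen with three carbon neighbours: N8 holds its methyl, C5 and C3, and O4 is now the carbonyl oxygen of an acetyl group, which makes the product an imide.

Gas phase, electronic energies, barriers from the reactant at its lowest located minimum; the geometries come from B3LYP-D3(BJ)/def2-SVP. 15.8 kcal/mol at B3LYP-D3(BJ)/def2-SVP, 15.8 kcal/mol at ωB97M-V/def2-TZVP: this step's barrier moves by 0.0 kcal/mol between the two. For that change the class's median is +1.9 kcal/mol over 110 steps computed alike; eight of ten lie between +0.8 kcal/mol and +2.7 kcal/mol; this step lies under the lower end of that span. For a next step of this class computed alike: add the class's median to the barrier at B3LYP-D3(BJ)/def2-SVP and allow for 1.1 kcal/mol: in eight of ten or more of these steps the sum lay that near the barrier at ωB97M-V/def2-TZVP. This step's own sum, 17.7 kcal/mol, misses its barrier at ωB97M-V/def2-TZVP by 1.9 kcal/mol: more than the allowance; with nothing added the two barriers lie 0.0 kcal/mol apart; this step is one of the 110 steps counted.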